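What has to change in `c1cc([C@@H:8]([O:3][CH:7]=[CH2:6])[CH:1]=[CH2:5])ccn1` for it to become `c1cc(/[CH:8]=[CH:1]/[CH2:5][CH2:6][CH:7]=[O:3])ccn1`? One bond forms, C6-C5, between the two methylene ends. One bond breaks, O3-C8, the link between the ether oxygen and the carbon that bears the pyridine ring. The other four bonds of the chain change their order. C7-O3 rises to a double bond and C8-C1 rises to a double bond. C6-C7 drops to a single bond and C1-C5 drops to a single bond. The product is an aldehyde whose new alkene stands next to the pyridine ring.

What shape do the reacting atoms take where the energy is at its maximum? At the saddle point they form a ring of six atoms, a boat. This saddle point and the minima on both sides were optimised at B3LYP-D3(BJ)/def2-SVP; every other level is a single point on those geometries.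

How high is the barrier, and from where is it counted? The convention comes before any number: barriers are counted from the reactant at its lowest located minimum; unless something else is named they are given in electronic energy, in the gas phase, at B3LYP-D3(BJ)/def2-SVP. The geometry's own level yields a barrier in electronic energy above the reactant at its lowest located minimum at B3LYP-D3(BJ)/def2-SVP in the gas phase that comes to 28.1 kcal/mol. What does the step release there? The answer is a reaction energy of -21.1 kcal/mol in electronic energy between the separate, relaxed molecules of the two sides at B3LYP-D3(BJ)/def2-SVP in the gas phase.

How does the number differ under another name? Take the two levels of one family, one basis set and then the other. On those geometries the calculation finds a barrier in electronic energy above the reactant at its lowest located minimum at M06-2X/6-31G(d)//B3LYP-D3(BJ)/def2-SVP in the gas phase that comes to 37.8 kcal/mol. As for the shift, set against B3LYP-D3(BJ)/def2-SVP, M06-2X/6-31G(d)//B3LYP-D3(BJ)/def2-SVP raises the barrier, counted from the reactant at its lowest located minimum, by 9.7 kcal/mol, both in electronic energy in the gas phase. Its companion has a barrier in electronic energy above the reactant at its lowest located minimum at M06-2X/def2-TZVP//B3LYP-D3(BJ)/def2-SVP in the gas phase that comes to 37.0 kcal/mol. Here set against B3LYP-D3(BJ)/def2-SVP, M06-2X/def2-TZVP//B3LYP-D3(BJ)/def2-SVP raises the barrier, counted from the reactant at its lowest located minimum, by 8.9 kcal/mol, both in electronic energy in the gas phase.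

Next come two levels of a second family. Set against B3LYP-D3(BJ)/def2-SVP, ωB97X-D/def2-SVP//B3LYP-D3(BJ)/def2-SVP raises the barrier, counted from the reactant at its lowest located minimum, by 8.9 kcal/mol, both in electronic energy in the gas phase. Set against B3LYP-D3(BJ)/def2-SVP, ωB97X-D/6-311+G(d,p)//B3LYP-D3(BJ)/def2-SVP raises the barrier, counted from the reactant at its lowest located minimum, by 6.1 kcal/mol, both in electronic energy in the gas phase.

One level remains, and what does it say of the barrier? It returns a barrier in electronic energy above the reactant at its lowest located minimum at ωB97M-V/def2-TZVP//B3LYP-D3(BJ)/def2-SVP in the gas phase that comes to 35.8 kcal/mol. Against the starting value, set against B3LYP-D3(BJ)/def2-SVP, ωB97M-V/def2-TZVP//B3LYP-D3(BJ)/def2-SVP raises the barrier, counted from the reactant at its lowest located minimum, by 7.7 kcal/mol, both in electronic energy in the gas phase. And the energy of the whole step? The computed value is a reaction energy of -19.8 kcal/mol in electronic energy between the separate, relaxed molecules of the two sides at ωB97M-V/def2-TZVP//B3LYP-D3(BJ)/def2-SVP in the gas phase.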